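`COC(OC)[C:1](=[C:8]=[O:4])[C:2](C)=[O:3].CO[C:6]#[CH:9]`

The bonds to be made are O3-C6 and C8-C9, and the drawing that carries them is `COC(OC)[C:1](=[C:8]=[O:4])[C:2](C)=[O:3].CO[C:6]#[CH:9]>>COC(OC)[c:1]1[c:8](=[O:4])[cH:9][c:6](OC)[o:3][c:2]1C`. The step drawn here, read from left to right, is a [4+2] cycloaddition of an alpha-oxoketene with an alkyne to a 4H-pyran-4-one. The ketene partner, `COC(OC)[C:1](=[C:8]=[O:4])[C:2](C)=[O:3]`, has C8 as its central carbon, double-bonded to O4 on one side and to C1 on the other. C1 also carries a dimethoxymethyl group and an acetyl group, and the acetyl group consists of the carbonyl carbon C2, its oxygen O3 and a methyl group on C2. The alkyne partner, `[CH:9]#[C:6]OC`, is a terminal alkyne: C6 bears a methoxy group through its oxygen, and C9 bears one hydrogen. On the ketene side the two reacting atoms are O3 and C8, joined through C2 and C1 in a chain of four atoms; on the alkyne side they are the neighbours C6 and C9, a span of two atoms. O3 bonds to the carbon with the methoxy group, and C8 bonds to the carbon with the hydrogen. O3-C2 drops to a single bond, C1-C8 drops to a single bond, C2-C1 rises to a double bond, and the triple bond C6-C9 becomes a double bond. The product ring has six atoms. In it, C6 is bonded to two oxygens, O3 and the methoxy oxygen, and C8, the carbonyl carbon with O4, stands across the ring from O3. The zero of every barrier is the separated molecules; every barrier here is an electronic energy at B3LYP-D3(BJ)/def2-SVP; a solvent model enters by single points alone, on the geometries optimised in the gas phase. For this step the calculation gives a barrier of 6.3 kcal/mol in the gas phase and of 7.4 kcal/mol in a conductor-like polarizable continuum model of toluene; the shift with the change of medium is +1.1 kcal/mol. Taking the 277 counted steps of the class together, the median shift of the barrier is +1.4 kcal/mol; eight of ten lie between +0.8 kcal/mol and +1.8 kcal/mol; this step is one of the counted; it lies within that span. With a further step of the class in view, the barrier in the gas phase plus 1.4 kcal/mol serves as the estimate of the one in the conductor-like model of toluene; the margin that goes with the estimate is 0.6 kcal/mol (so far does the span reach from its median); the margin speaks of the shift alone and leaves open whether the continuum model is right. This step's barrier by the rule is 6.3 kcal/mol plus 1.4 kcal/mol, which is 7.7 kcal/mol; computed in the conductor-like model of toluene, the barrier is 7.4 kcal/mol, and that leaves 0.3 kcal/mol, inside the margin; without the 1.4 kcal/mol of the rule the gap is 1.1 kcal/mol.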